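What sits on the reacting atoms, before anything is assumed? The drawing is `N#Cc1cccc([C:4]#[N+:3][O-:6])c1.CO[C:7]#[CH:8]>>CO[c:7]1[c:4](-c2cccc(C#N)c2)[n:3][o:6][cH:8]1`. Partner A is `N#Cc1cccc([C:4]#[N+:3][O-:6])c1`, which bears N3, C4 and O6, and partner B is `[CH:8]#[C:7]OC`, which bears C7 and C8. In partner A, C4 carries an aryl ring with a cyano group at the meta position, and N3 links C4 to O6. In partner B, C7 carries a methoxy group and C8 carries a hydrogen. The step drawn here, read from left to right, is a 1,3-dipolar cycloaddition of a nitrile oxide to an alkyne.

What has to change? Two bonds have to form, C4-C7 and O6-C8, and the product holds a ring of five atoms. In that ring C4 keeps its aryl group, C7 keeps its methoxy group and C8 keeps its hydrogen.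

What could be said from these structures alone? The forecaster reasoned that the methoxy group would push electron density onto C8 and make it the more nucleophilic alkyne carbon. The forecaster thought that O6 would be the nucleophilic end of the dipole and C4 its electrophilic end. The forecaster argued that this pairing would be a mismatch, since C4 would have to attack the less nucleophilic C7. The forecaster concluded that the mismatch would push the barrier up. The forecaster expected C4-C7 to be the further developed bond at the transition state. The forecaster reasoned that O6-C8 would lag because the oxygen end should be a poorer donor toward C8. The forecaster guessed a shorter distance for C4-C7 than for O6-C8.

None of that is evidence yet. What has to be known next is how long the two forming bonds are at the saddle point. The optimised structure has 2.25 Å for C4-C7 and 2.33 Å for O6-C8 at the transition state. The forecast of 2.20 Å for C4-C7 came out 0.05 Å too short, which counts as a hit. The forecast of 2.50 Å for O6-C8 came out 0.17 Å too long. The finished ring has a C4-C7 distance of 1.44 Å at the product end of the path and an O6-C8 distance of 1.35 Å.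

A distance gives a length, but what measures how far a bond has come? Here by bond order is meant the Wiberg bond order in the IAO basis, by charge the IAO charge, at B3LYP-D3(BJ)/def2-SVP. The bond order of C4-C7 at the transition state, 0.26, and that of O6-C8, 0.21, are about the same. C4-C7 stands at 22% of its change in bond order at the transition state, and O6-C8 stands at 18% of its change in bond order. On the relative progress of the two bonds, the blind forecast that C4-C7 would be further along than O6-C8 at the transition state stays open: the calculation does not settle it.

Where between the two ends of the path does this point lie? The two forming bonds have made 20% of their change in bond order on average at the transition state, and the transition state is early. Does anything interrupt the path? Along the path the bonds change in one stage.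

How high is the climb? The terms must be fixed before an answer means anything: energies are given in electronic energy at ωB97M-V/def2-TZVP//B3LYP-D3(BJ)/def2-SVP in the gas phase, unless something else is named, and a barrier is counted from the complex of the two partners. The calculation gives a barrier of 20.9 kcal/mol in electronic energy above the complex of the two partners at ωB97M-V/def2-TZVP//B3LYP-D3(BJ)/def2-SVP in the gas phase. The blind forecast of 21.0 kcal/mol for the barrier in electronic energy above the complex of the two partners at ωB97M-V/def2-TZVP//B3LYP-D3(BJ)/def2-SVP in the gas phase came out 0.1 kcal/mol too high, which counts as a hit.

What does it cost to bend each partner into shape? The electronic distortion energy of partner B at B3LYP-D3(BJ)/def2-SVP in the gas phase, 7.9 kcal/mol, is smaller than that of partner A, 17.0 kcal/mol. The 17.0 kcal/mol of electronic energy to distort partner A, the 7.9 kcal/mol of electronic energy to distort partner B and the electronic interaction energy of -14.7 kcal/mol between them add up to the barrier of 10.2 kcal/mol in electronic energy above the separated molecules at B3LYP-D3(BJ)/def2-SVP in the gas phase.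

One question remains: where does the step end? The path closes with a -83.5 kcal/mol reaction energy in electronic energy between the minima at the two ends of the path at ωB97M-V/def2-TZVP//B3LYP-D3(BJ)/def2-SVP in the gas phase.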